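Which bonds change when this nitrile imine turns into an azine, and what margin do I keep on a further step like it?

Read the groups off the drawing, `C[C:4]#[N+:10][N-:1][C:5](C)=[C:2](C)[CH3:8]>>C/[CH:4]=[N:10]/[N:1]=[C:5](/C)[C:2](C)=[CH2:8]`: a methyl group sits on C4, another sits on C5, and C2 carries two methyl groups, one of them being C8 with H8 on it.

The step drawn here, read from left to right, is a [1,6] shift of hydrogen from a methyl group, cis to the dipole on the far carbon of the vinyl group, to the nitrile carbon of an N-vinyl nitrile imine, giving an azine.

This shift is one of two rival steps of this nitrile imine, and this calculation does not show it to beat the other, ring closure to a 4H-pyrazole.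

The nitrile imine on the left has formal charges, plus on N10 and minus on N1, and N1 joins N10 to the vinyl carbon C5. The azine on the right has no formal charges. On the product side H8-C4 is new and H8-C8 is gone. C8-C2 rises to a double bond, C5-N1 rises to a double bond, and C2-C5 drops to a single bond. N10-C4, drawn triple on the left, is drawn double on the right. C4 bears the former H8 beside its methyl group, and C8 is a methylene end.

The comparison is of electronic energies in the gas phase; one set of geometries, optimised at B3LYP-D3(BJ)/def2-SVP, serves both levels; each reaction energy is taken between the reactant and the product, each at its lowest located minimum.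

This step's reaction energy reads -23.9 kcal/mol at M06-2X/def2-TZVP and -27.9 kcal/mol at ωB97M-V/def2-TZVP, a shift of -4.0 kcal/mol.

Over 99 counted steps of this class, shifts run from -5.1 kcal/mol to -2.9 kcal/mol in eight cases of ten, with a median of -3.7 kcal/mol; among those counted, this step lies inside that span.

Given a further step of the class, the reaction energy at ωB97M-V/def2-TZVP is estimated as the one at M06-2X/def2-TZVP less 3.7 kcal/mol, allowing 1.4 kcal/mol, that span's farthest reach from its median; that margin is on the change of level alone.

Worked on this step, -23.9 kcal/mol less 3.7 kcal/mol makes -27.6 kcal/mol, against -27.9 kcal/mol at ωB97M-V/def2-TZVP, 0.3 kcal/mol away, inside the margin; taken over unchanged, the value at M06-2X/def2-TZVP would lie 4.0 kcal/mol from the one at ωB97M-V/def2-TZVP.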